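Exam question: trace the bonds of the step below from left to right and state its barrier. How far has the single new bond come at the saddle point, and how high is the climb to it?

The step is `Fc1ccccc1[C:9]#[N+:7][CH-:3][C:1](C(F)(F)F)=[CH2:4]>>Fc1ccccc1[C:9]1=[N:7][CH:3]=[C:1](C(F)(F)F)[CH2:4]1`. The step drawn here, read from left to right, is a 1,5-electrocyclisation of a C-vinyl nitrile ylide.

On the left, C9 carries the fluorophenyl ring and is triply bonded to N7. N7 bears a formal plus charge and C3 a formal minus charge. C3 is joined to C1, which carries the trifluoromethyl group and a double bond to the methylene end, C4. Which bond has to form, and what else shifts in the drawing? C9-C4 forms, and no bond is drawn as breaking. C9-N7 drops to a double bond, C3-C1 rises to a double bond and C1-C4 drops to a single bond. C3-N7 is drawn single on both sides. The product is a five-membered ring with no formal charges.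

How far apart are C9 and C4 at the saddle point? The optimised structure has C9-C4 measuring 2.43 Å at the transition state, next to C9-C4 measuring 1.52 Å at the product end of the path. How far has each bond moved by then? The bond orders are of Wiberg's kind, in the IAO basis and the charges are IAO charges, at B3LYP-D3(BJ)/def2-SVP. C9-C4 stands at 26% of its change in bond order at the transition state, with a C9-C4 bond order of 0.33. On either side of N7 the transition state has a C9-N7 bond order of 1.88 and a C3-N7 bond order of 1.39. Along the carbon chain it has a C3-C1 bond order of 1.32 and a C1-C4 bond order of 1.53.

What do the two ends of the new bond carry, in the ylide and at the saddle point? The calculation has C9 with a charge of -0.04 e at the reactant end of the path and C9 with a charge of 0.04 e at the transition state. The methylene end appears as C4 with a charge of -0.30 e at the reactant end of the path and C4 with a charge of -0.33 e at the transition state.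

Where between the two ends of the path does this structure lie? The saddle point is early, and the path has a single stage.

How high is the climb? Unless something else is named, barriers are counted from the minimum at the reactant end of the path and given in electronic energy, in the gas phase, at ωB97M-V/def2-TZVP//B3LYP-D3(BJ)/def2-SVP. The calculation finds a barrier that comes to 10.1 kcal/mol above the minimum at the reactant end of the path, in electronic energy at ωB97M-V/def2-TZVP//B3LYP-D3(BJ)/def2-SVP in the gas phase. Where does the step end? The ring closure comes with a -48.6 kcal/mol reaction energy between the minima at the two ends of the path, in electronic energy at ωB97M-V/def2-TZVP//B3LYP-D3(BJ)/def2-SVP in the gas phase.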